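`CC(=O)O[C:5]1=[C:8](C)[CH2:9][O:3][C:7](=O)[CH2:2]1>>CC(=O)O[C:5]([C:8](C)=[CH2:9])=[CH2:2].O=[C:7]=[O:3]`

`COc1ccc([C:5]2=[C:8](C)[CH2:9][O:3][C:7](=O)[CH2:2]2)cc1>>COc1ccc([C:5]([C:8](C)=[CH2:9])=[CH2:2])cc1.O=[C:7]=[O:3]`

The pair shown is made of two reactions of a single class: each time, from left to right as drawn, a retro-hetero-Diels-Alder loss of carbon dioxide from a 3,6-dihydro-2-pyranone to a diene.

One change separates the two structures: the group on C5, an acetoxy group in the acetoxy member and a 4-methoxyphenyl group in the 4-methoxyphenyl member. On the left-hand side of each reaction stands one molecule, built on a six-membered ring of C2, C5, C8, C9, O3 and C7, with C7 and O3 as the ring's ester unit. On the right-hand side stand two molecules: a diene with the carbon chain C2, C5, C8, C9, and carbon dioxide, made up of C7, O3 and the carbonyl oxygen of the ester.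

Two bonds break, C2-C7 and C9-O3, and the ring is open at both places. C2-C5, C8-C9 and O3-C7 each rise to a double bond, and C5-C8 drops to a single bond. All of this is the same in both members.

On the left-hand side the changed group sits directly on C5, an atom of the ring double bond and the neighbour of C2, which loses its bond to C7. On the right-hand side it sits on that same atom, now an inner carbon of the diene. The acetoxy group is joined to C5 through an oxygen atom, the 4-methoxyphenyl group through a carbon atom of its benzene ring, with the methoxy group further off, at the opposite end of that ring.

Right-hand side less left-hand side, taken between the separate, relaxed molecules of the two sides: that is either member's reaction energy; reactants and products keep their gas-phase structures, and the solvent model is applied to these in a single-point calculation; a difference of 1.0 kcal/mol or less is too close to call; above that, the lower reaction energy is the more negative or less positive one; only the medium changes; the reaction energies stay electronic and at B3LYP-D3(BJ)/def2-SVP.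

The reaction energies in the gas phase are 4.3 kcal/mol (the acetoxy member) and 4.7 kcal/mol (the 4-methoxyphenyl member); neither is named as the lower, since 0.4 kcal/mol is too close to call.

In a conductor-like polarizable continuum model of acetonitrile the reaction energy of the acetoxy member is 6.7 kcal/mol and that of the 4-methoxyphenyl member 8.7 kcal/mol: a difference of 2.0 kcal/mol, and the acetoxy member lies lower.

The difference, the 4-methoxyphenyl member's reaction energy less the acetoxy member's, is itself a reaction energy: that of a formal exchange, the 4-methoxyphenyl member's reaction run forwards and the acetoxy member's run backwards.

The step from the gas phase to the conductor-like model of acetonitrile changes the reaction energy of the acetoxy member by +2.4 kcal/mol and that of the 4-methoxyphenyl member by +4.0 kcal/mol; the difference was +0.4 kcal/mol and becomes +2.0 kcal/mol: a change of 1.6 kcal/mol.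

For this class the count runs over 300 pairs, which draw on 247 reactions: the median sizes are 3.2 kcal/mol for the shift of a reaction energy and 0.5 kcal/mol for the change of a difference; in eight pairs out of ten the change stays at 1.0 kcal/mol or less; a lower member is named in the gas phase in 215 pairs; in the conductor-like model of acetonitrile that member stays lower in 198, gives way in 1, and the call is too close in 16; this pair is one of the pairs counted for the class.

Looking ahead to the next pair of this class, take the difference as it stands in the gas phase and use that value in the conductor-like model of acetonitrile: eight pairs out of ten stay within 1.0 kcal/mol; the ranking is kept in 198 of 215 ranked pairs; for a single reaction energy the median shift is 3.2 kcal/mol: at least twice a difference's 0.5 kcal/mol; the counts compare one setting with the other and give no verdict on the continuum model.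

The rule, applied to this pair, misses by 1.6 kcal/mol, outside the 1.0 kcal/mol allowed; the call is too close in the gas phase; in the conductor-like model of acetonitrile the lower reaction energy belongs to the acetoxy member.

How often such an estimate holds was counted on some computed cases of the class; for further cases it may hold less often.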